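What does it take to get across `C[C:3](/[CH:5]=[N:2]/c1cccc(Cl)c1)=[N+:6]=[N-:4]>>C[c:3]1[cH:5][n:2](-c2cccc(Cl)c2)[n:4][n:6]1`, and what does the saddle point on the way look like?

The forecaster pictured an open chain folding up into a five-membered aromatic ring. Let us begin with that thought and then look at the drawing with care.

The step drawn here, read from left to right, is a ring closure of an alpha-diazoimine to a 1,2,3-triazole.

C3 carries the methyl group and the diazo unit, with N6 bound to C3 and N4 at the end of the chain. C3 is also joined to C5, a carbon with one hydrogen, and C5 is doubly bonded to N2. N2 carries the meta-chlorophenyl group. One bond forms, N2-N4, and none breaks. The product holds a five-membered ring. Its atoms are C3, C5, N2, N4 and N6.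

Now follow the forecaster's reasoning from those structures. The forecaster reasoned that the methyl group would loosen the diazo unit toward reaction. It reasoned that the meta-chlorophenyl group would make N2 a somewhat better acceptor for the new bond, but this probably mistakes the role of N2, which in such a closure normally donates its lone pair to N4. The forecaster concluded that neither group would stand in the way of the forming bond. The forecaster expected a strongly downhill step, since the high-energy diazo group would be consumed and an aromatic triazole would form. It reasoned that such a closure should pass through an early transition state. The forecaster pictured the new bond as still long there, with the chain only beginning to pucker. The forecaster inferred from this a figure for the barrier and another for the N2-N4 separation at the saddle point.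

With that in hand, we can turn to the calculation, and energies come first.

Barriers are counted from the minimum at the reactant end of the path; unless something else is named they are given in electronic energy, in the gas phase, at ωB97M-V/def2-TZVP//B3LYP-D3(BJ)/def2-SVP.

For the step as a whole, the computed result is a reaction energy in electronic energy between the minima at the two ends of the path at ωB97M-V/def2-TZVP//B3LYP-D3(BJ)/def2-SVP in the gas phase that comes to -25.0 kcal/mol.

Reaching the saddle point takes a barrier in electronic energy above the minimum at the reactant end of the path at ωB97M-V/def2-TZVP//B3LYP-D3(BJ)/def2-SVP in the gas phase that comes to 9.1 kcal/mol.

The blind forecast of 15.0 kcal/mol for the barrier in electronic energy above the minimum at the reactant end of the path at ωB97M-V/def2-TZVP//B3LYP-D3(BJ)/def2-SVP in the gas phase was 5.9 kcal/mol too high.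

Next comes the new bond itself. The finished ring has an N2-N4 distance of 1.35 Å at the product end of the path. The optimised saddle point has an N2-N4 distance of 2.29 Å at the transition state.

The forecast of 1.95 Å for N2-N4 was 0.34 Å too short.

That leaves the electrons and the look of the saddle point, and one convention is needed here: the charges are IAO charges and the bond orders are of Wiberg's kind, in the IAO basis, at B3LYP-D3(BJ)/def2-SVP. On N2 the calculation has a charge of -0.31 e on N2 at the reactant end of the path and a charge of -0.27 e on N2 at the transition state. On N4 it has a charge of -0.07 e on N4 at the reactant end of the path and a charge of -0.04 e on N4 at the transition state.

Turning to the bonds, the saddle point has a bond order of 0.30 for N2-N4, and N2-N4 has covered 20% of the way to its product bond order. The other three bonds on the list stand at a bond order of 1.24 for C5-C3, a bond order of 1.63 for N2-C5 and a bond order of 2.23 for N6-N4.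

The blind forecast that the transition state would be early holds: this is an early transition state.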